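The forecaster in this case had the drawn structures, the list of bonds that change, the level, the medium and the question asked. It could see no energy, no bond length, no charge and no structure of the saddle point. The reaction before it was `CC[C:6](=O)[O:1]/[C:3](C)=[N:4]/c1ccc(C(F)(F)F)cc1>>CC[C:6](=O)[N:4](c1ccc(C(F)(F)F)cc1)[C:3](C)=[O:1]`.

As drawn, from left to right, this step is a Mumm rearrangement.

On the left, O1 joins the carbonyl carbon C6, which carries an ethyl group, to C3. C3 carries a methyl group and is double-bonded to N4, and N4 bears a benzene ring with a trifluoromethyl group. On the right, N4 carries C3, C6 and that ring, and C3 is double-bonded to O1. Neither side bears a formal charge. N4-C6 forms and O1-C6 breaks, while C3-O1 rises to a double bond and C3-N4 drops to a single bond.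

The forecaster pictured a transition state with a ring through O1, C3, N4 and C6. It assumed that C6 would be pseudo-tetrahedral between two partial bonds. The forecaster reasoned that the product would be more stable than the reactant, with its two acyl groups on N4. It concluded that the step should therefore be exothermic. The forecaster thought that the approach of the nitrogen lone pair onto the carbonyl would be poor in such a ring. It reasoned that the trifluoromethyl group would drain electron density through the ring from N4, which would make N4 a weaker nucleophile. The ethyl group on C6 should slightly disfavour the attack, and the methyl group on C3 should matter little. The forecaster judged that the barrier would have to balance these costs against the driving force. For the geometry, the two partial bonds were expected to be similar. The forecaster expected N4-C6 to stay a little longer than a finished bond, and O1-C6 should be only moderately stretched. A roughly synchronous, central transition state was expected from all this.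

The calculation takes up these items one by one, beginning with the energies. What follows is electronic energy with zero-point energy at PBE0-D3(BJ)/def2-SVP on geometries from B3LYP-D3(BJ)/def2-SVP in the gas phase, with each barrier counted from the minimum at the reactant end of the path, wherever nothing else is named. The step carries a reaction energy of -14.8 kcal/mol between the minima at the two ends of the path, in electronic energy with zero-point energy at PBE0-D3(BJ)/def2-SVP//B3LYP-D3(BJ)/def2-SVP in the gas phase.

Two continuum treatments show what a change of surroundings does to the climb. At B3LYP-D3(BJ)/def2-SVP, in electronic energy, the SMD (solvation model based on density) continuum model of toluene in place of the gas phase moves the barrier, counted from the minimum at the reactant end of the path, by 0.7 kcal/mol: the two values count as about the same. At B3LYP-D3(BJ)/def2-SVP, in electronic energy, the SMD (solvation model based on density) continuum model of acetonitrile in place of the gas phase moves the barrier, counted from the minimum at the reactant end of the path, by 0.8 kcal/mol: the two values count as about the same.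

The height of the saddle point can now be read across the functionals and basis sets. On the geometries optimised at B3LYP-D3(BJ)/def2-SVP, the saddle point's and those of the minima on both sides, the barrier in electronic energy with zero-point energy above the minimum at the reactant end of the path in the gas phase comes to 15.3 kcal/mol at B3LYP-D3(BJ)/def2-SVP, 15.0 kcal/mol at B3LYP-D3(BJ)/def2-TZVP, 19.3 kcal/mol at M06-2X/6-311+G(d,p), 19.9 kcal/mol at M06-2X/def2-TZVP and 15.2 kcal/mol at PBE0-D3(BJ)/def2-SVP. The blind forecast of 28.0 kcal/mol for the barrier in electronic energy with zero-point energy above the minimum at the reactant end of the path at PBE0-D3(BJ)/def2-SVP//B3LYP-D3(BJ)/def2-SVP in the gas phase proved 12.8 kcal/mol too high.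

Geometry comes next, beginning with the bond that breaks. The optimised structures have O1-C6 measuring 1.41 Å at the reactant end of the path, and then O1-C6 measuring 1.80 Å at the transition state. The forecast of 1.84 Å for O1-C6 proved 0.04 Å too long, which counts as a hit.

For the bond that forms, the path has N4-C6 measuring 1.43 Å at the product end of the path, and the saddle point has N4-C6 measuring 1.91 Å at the transition state. The forecast of 1.82 Å for N4-C6 proved 0.09 Å too short, which counts as a hit.

What remains is the electronic look of the saddle point. The charges are IAO charges and the bond orders are of Wiberg's kind, in the IAO basis, at B3LYP-D3(BJ)/def2-SVP. The two bonds that form and break carry an N4-C6 bond order of 0.40 at the transition state and an O1-C6 bond order of 0.45. Around C3 the structure shows a C3-O1 bond order of 1.35 and a C3-N4 bond order of 1.47. The oxygen between the two carbons has a charge of -0.33 e on O1 at the reactant end of the path, and then a charge of -0.42 e on O1 at the transition state. The carbonyl carbon has a charge of 0.54 e on C6 at the reactant end of the path, and then a charge of 0.50 e on C6 at the transition state.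

Position along the path is the final question. N4-C6 stands at 38% of its change in bond order, and O1-C6 stands at 52% of its change in bond order. On average the two forming and breaking bonds stand at 45% of their change in bond order. The blind forecast that the transition state would be central holds: this is a central transition state.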